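`O=[C:1]=[C:4](C1OCCO1)/[CH:3]=[CH:2]\[CH:9]=[CH2:7]`

The bond that has to be made is C1-C7, and the bonds that change their order are C4-C3, C2-C9, C1-C4, C3-C2 and C9-C7, all between labelled atoms of the reaction `O=[C:1]=[C:4](C1OCCO1)/[CH:3]=[CH:2]\[CH:9]=[CH2:7]>>O=[C:1]1[CH2:7][CH:9]=[CH:2][CH:3]=[C:4]1C1OCCO1`. No bond is lost altogether: every pair of atoms bonded in the reactant stays bonded in the product. As drawn, from left to right, this step is a six-electron ring closure of a dienylketene to a cyclohexa-2,4-dienone. The reactant, `O=[C:1]=[C:4](C1OCCO1)/[CH:3]=[CH:2]\[CH:9]=[CH2:7]`, is an open chain that ends in a ketene unit made up of the oxygen atom, C1 and C4. C1 is doubly bonded to both of its neighbours and carries no hydrogen. C4, the other ketene carbon, also carries no hydrogen; besides C3 it bears a cyclic acetal group, a five-membered dioxolane ring joined through the carbon between its two oxygen atoms. From C3 the chain runs on through C2 and C9 to C7. C3 and C2 are joined by a double bond, C2 and C9 by a single bond, and C9 and C7 by a double bond. The C3-C2 double bond is drawn cis, with C4 and C9 on the same side of it. C3, C2 and C9 each carry one hydrogen and no other group, and C7 is a terminal methylene group. The chain C1, C4, C3, C2, C9, C7 counts six carbon atoms, so a bond between its two ends closes a six-membered ring.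

In the product, `O=[C:1]1[CH2:7][CH:9]=[CH:2][CH:3]=[C:4]1C1OCCO1`, C1-C7 is the new bond. C1-C4 drops to a single bond, and C1 keeps its double bond to oxygen as a ring carbonyl group. C4-C3 rises to a double bond, C3-C2 drops to a single bond, C2-C9 rises to a double bond, and C9-C7 drops to a single bond. C7 stays a methylene group, now a ring member between C1 and C9. No hydrogen moves between atoms. The dioxolane ring takes no part in the change of bonds and stays on C4, next to the carbonyl carbon C1. Counted from the minimum at the reactant end of the path, the energies are electronic, at B3LYP-D3(BJ)/def2-SVP in the gas phase; how far a bond has come is measured by the share made of its change in Wiberg bond order from end to end of the path. The barrier comes to 8.0 kcal/mol, the reaction energy to -30.0 kcal/mol. The saddle point has C1-C7 at 2.22 Å (bond order 0.29). 28%: so far the forming bond has come at the saddle point; over 94 steps of the class, computed alike, the median is 28%, and the middle eight tenths run from 25% to 29%: this step lies at that median. Up to a reaction energy of -28.2 kcal/mol, their median, these steps make up the more downhill half, with saddle points at a median of 27%; the other half at 28%: within a point of each other: in this class the two halves do not part; this step is of the more downhill half. Its class beside two others computed alike, in the order of their median reaction energies; each gives that median and the median of how far the bonds have come at the saddle points: a 1,3-dipolar cycloaddition of a diazo compound to an alkyne, 233 steps: -44.0 kcal/mol, 27%; this step's class, 94 steps: -28.2 kcal/mol, 28%; a four-electron ring opening of a 1-azetine, 284 steps: -6.2 kcal/mol, 46%. Eight of ten or more of the steps of this step's class keep within 3 points of its median; allow for as much on a next step of the class.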